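Which bonds of `C[n:8]1[n:1][n:7][c:5](-c2ccc(OC(F)(F)F)o2)[n:4]1>>C[N-:8][N+:4]#[C:5]c1ccc(OC(F)(F)F)o1.[N:1]#[N:7]` have to break, and what stands at the reacting atoms on each side?

C5-N7 and N8-N1 are the two bonds that have to break. As drawn, from left to right, this step is a loss of dinitrogen from a 2-substituted tetrazole to a nitrile imine. The reactant is one molecule, built on a five-membered ring of four nitrogens and one carbon. Cutting C5-N7 and N8-N1 opens that ring at two places and parts it into two fragments. One fragment holds N1 and N7: it is dinitrogen, `[N:1]#[N:7]`, in which N1-N7 is a triple bond, where the reactant has a ring bond between the same two atoms. The other fragment holds N8, N4 and C5: it is the open chain `C[N-:8][N+:4]#[C:5]c1ccc(OC(F)(F)F)o1`, in which C5-N4 is a triple bond, where the reactant again has a ring bond. Among the labelled atoms, every bond of the product side joins a pair that is already bonded in the ring; the drawing has no bond between two atoms that were apart. The reactant is drawn with no formal charges, whereas the chain carries a formal positive charge on N4 and a formal negative charge on N8, and is neutral as a whole. N8 bears the methyl group on both sides. C5 bears a furan ring, joined through a carbon next to the furan oxygen, and the other carbon next to that oxygen carries the trifluoromethoxy group.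

The class is one in which one molecule becomes two; energies, geometries and harmonic frequencies alike come from B3LYP-D3(BJ)/def2-SVP, gas phase; each reaction energy is the difference between the separate, relaxed molecules of the two sides: what the product side has, less what the reactant side has. In electronic energy the reaction energy is 24.1 kcal/mol, with zero-point energy 18.8 kcal/mol: this step's correction comes to -5.3 kcal/mol. The correction is a change in zero-point energy, the energy that every vibration keeps even at absolute zero: one molecule ends as two, so some vibrations have turned into free motion, and the product side holds less zero-point energy. Across all classes, over 8,144 computed steps in which one molecule becomes two (none larger than 24 non-hydrogen atoms), around a median of -3.8 kcal/mol, four in five of the corrections lie from -5.0 kcal/mol to -2.4 kcal/mol; where no class is known, take 3.8 kcal/mol off the electronic reaction energy and keep a margin of 1.4 kcal/mol. The 274 steps counted for this class have their median correction at -5.2 kcal/mol, and four in five of the corrections lie between -5.4 kcal/mol and -4.8 kcal/mol; this step's own correction lies inside that range. Knowing the class sharpens the estimate: take 5.2 kcal/mol off the electronic reaction energy of a further step to reach the one with zero-point energy, margin 0.4 kcal/mol, that range's farthest reach from its median; such a margin covers the correction alone and says nothing of how accurate either reaction energy is. For this step the count of molecules alone leads to 20.3 kcal/mol, the calculation to 18.8 kcal/mol: a gap of 1.5 kcal/mol, outside the count's margin of 1.4 kcal/mol. With the class known, 24.1 kcal/mol less 5.2 kcal/mol comes to 18.9 kcal/mol, which leaves 0.1 kcal/mol to the computed 18.8 kcal/mol, inside the class's margin of 0.4 kcal/mol; the nearer estimate is the class's.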